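I start with the drawing: `CO/[CH:8]=[CH:4]/[CH:3]=[CH2:5].N#Cc1cccc([CH:9]=[O:7])c1>>CO[C@H:8]1[CH:4]=[CH:3][CH2:5][C@H:9](c2cccc(C#N)c2)[O:7]1`. The methoxy group sits on C8, at one end of the diene. The other end, C5, is a methylene end. C4 and C3 lie between those two carbons. In the second molecule C9 is the carbonyl carbon, double-bonded to O7. C9 also carries a benzene ring with a cyano group in the meta position.

Now I compare the two sides. Two bonds form: C5-C9 and C8-O7. The product has a ring of six atoms: C8, C4, C3, C5, C9 and O7. O7 ends up between C8 and C9. C3-C4 rises to a double bond. C5-C3 drops to a single bond. C4-C8 drops to a single bond. C9-O7 drops to a single bond. I commit to that reading.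

The step drawn here, read from left to right, is a hetero-Diels-Alder reaction of a diene with a heterodienophile.

At the saddle point the reacting atoms form a ring of six atoms, and the shape is exo. How high is the barrier? From where do I count it? Does the number stay put when the level changes? What does a solvent model do to it?

Before any number, I fix my terms: unless something else is named, an energy here is an electronic energy at ωB97M-V/def2-TZVP on geometries from B3LYP-D3(BJ)/def2-SVP in the gas phase and a barrier is counted from the separated molecules. For this saddle point I get a 19.1 kcal/mol barrier above the separated molecules, in electronic energy at ωB97M-V/def2-TZVP//B3LYP-D3(BJ)/def2-SVP in the gas phase.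

The two partners also form a complex, the minimum at the reactant end of the path. That gives me a second starting point. The calculation finds a 23.1 kcal/mol barrier above the complex of the two partners, in electronic energy at ωB97M-V/def2-TZVP//B3LYP-D3(BJ)/def2-SVP in the gas phase. How far apart do the two starting points lie at the level of the geometries? Counted from the complex of the two partners the barrier in electronic energy at B3LYP-D3(BJ)/def2-SVP in the gas phase is 5.8 kcal/mol higher than counted from the separated molecules. One caution: in a basis of this size each partner borrows the other's basis functions once the two are close, which lowers the complex and the transition state by a few kcal/mol against the separated molecules (basis-set superposition).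

Now I hold the geometries fixed and change the level alone. On the geometries optimised at B3LYP-D3(BJ)/def2-SVP, the saddle point's and those of the minima on both sides, the barrier in electronic energy above the separated molecules in the gas phase comes to 15.0 kcal/mol at B3LYP-D3(BJ)/def2-SVP, 19.5 kcal/mol at M06-2X/def2-TZVP, 15.0 kcal/mol at PBE0-D3(BJ)/def2-TZVP, 19.4 kcal/mol at ωB97X-D/6-311+G(d,p) and 19.1 kcal/mol at ωB97M-V/def2-TZVP. I take the shifts one at a time, each against the level of the geometries. In electronic energy in the gas phase, the change from B3LYP-D3(BJ)/def2-SVP to M06-2X/def2-TZVP//B3LYP-D3(BJ)/def2-SVP raises the barrier, counted from the separated molecules, by 4.5 kcal/mol. Then, in electronic energy in the gas phase, the change from B3LYP-D3(BJ)/def2-SVP to PBE0-D3(BJ)/def2-TZVP//B3LYP-D3(BJ)/def2-SVP moves the barrier, counted from the separated molecules, by 0.0 kcal/mol: the two values count as about the same. Then, in electronic energy in the gas phase, the change from B3LYP-D3(BJ)/def2-SVP to ωB97X-D/6-311+G(d,p)//B3LYP-D3(BJ)/def2-SVP raises the barrier, counted from the separated molecules, by 4.4 kcal/mol.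

Solvent comes last, and I begin with the first of two solvents. Going from the gas phase to a conductor-like polarizable continuum model of toluene at B3LYP-D3(BJ)/def2-SVP, in electronic energy, moves the barrier, counted from the separated molecules, by 0.6 kcal/mol: the two values count as about the same. Beside it, going from the gas phase to the SMD (solvation model based on density) continuum model of toluene at B3LYP-D3(BJ)/def2-SVP, in electronic energy, moves the barrier, counted from the separated molecules, by 0.8 kcal/mol: the two values count as about the same. I switch to the second solvent. Going from the gas phase to a conductor-like polarizable continuum model of acetonitrile at B3LYP-D3(BJ)/def2-SVP, in electronic energy, raises the barrier, counted from the separated molecules, by 1.2 kcal/mol. Beside it, going from the gas phase to the SMD (solvation model based on density) continuum model of acetonitrile at B3LYP-D3(BJ)/def2-SVP, in electronic energy, raises the barrier, counted from the separated molecules, by 1.1 kcal/mol.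

Where does the step lead? The ring closure has a -21.9 kcal/mol reaction energy between the minima at the two ends of the path, in electronic energy at ωB97M-V/def2-TZVP//B3LYP-D3(BJ)/def2-SVP in the gas phase. The step shows a -16.8 kcal/mol reaction energy between the minima at the two ends of the path, in electronic energy at B3LYP-D3(BJ)/def2-SVP in the gas phase.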